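The question asks how high the barrier of the step below is at each of several levels of theory, and how far the number differs from level to level.

In `COC(=O)[c:9]1[n:8][n:11][cH:3][n:2][n:10]1.Cl[C:1]#[CH:5]>>COC(=O)[C@:9]12[N:8]=[N:11][C@H:3]([N:2]=[N:10]1)[C:1](Cl)=[CH:5]2`, the ester group sits on C9 of the six-membered ring, and C3, the ring carbon opposite, carries hydrogen. The ring holds four nitrogens, in the pairs N8 and N11, N2 and N10. On the alkyne, C1 carries chlorine and C5 carries hydrogen. As drawn, from left to right, this step is a Diels-Alder reaction of an azine with an alkyne.

Two bonds form. C9-C5 joins the ester-bearing ring carbon to the hydrogen-bearing end of the alkyne, and C3-C1 joins the hydrogen-bearing ring carbon to the chlorine-bearing end. As drawn, C9-N8, C9-N10, N2-C3 and N11-C3 drop to single bonds, while N8-N11 and N10-N2 rise to double bonds. C5-C1 is a triple bond on the left and a double bond on the right. In the product, C9 and C3 are bridgeheads linked by three bridges of two atoms each.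

The saddle point and the minima on both sides were optimised at B3LYP-D3(BJ)/def2-SVP, and every other level here is a single point on those structures. Two questions are open. In which direction does the barrier shift at each of the other levels, and by how much? And what barrier does each level give?

Unless something else is named, barriers are counted from the separated molecules and given in electronic energy, in the gas phase, at B3LYP-D3(BJ)/def2-SVP.

The shifts come first, beginning with the level that keeps the basis set of the optimisation. In electronic energy in the gas phase, the change from B3LYP-D3(BJ)/def2-SVP to B3LYP/def2-SVP//B3LYP-D3(BJ)/def2-SVP raises the barrier, counted from the separated molecules, by 8.0 kcal/mol. With the same functional on another basis set, in electronic energy in the gas phase, the change from B3LYP-D3(BJ)/def2-SVP to B3LYP/6-31G(d)//B3LYP-D3(BJ)/def2-SVP raises the barrier, counted from the separated molecules, by 6.6 kcal/mol (this shift includes the effect of dropping the dispersion correction). Moving to the second functional on that basis set, in electronic energy in the gas phase, the change from B3LYP-D3(BJ)/def2-SVP to M06-2X/6-31G(d)//B3LYP-D3(BJ)/def2-SVP raises the barrier, counted from the separated molecules, by 1.9 kcal/mol. The fourth single point keeps this second functional and changes the basis set: in electronic energy in the gas phase, the change from B3LYP-D3(BJ)/def2-SVP to M06-2X/6-311+G(d,p)//B3LYP-D3(BJ)/def2-SVP raises the barrier, counted from the separated molecules, by 2.8 kcal/mol.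

Now the barriers themselves, in the same order. For C9-C5 and C3-C1 to form, the ring and the alkyne cross a 12.4 kcal/mol barrier above the separated molecules, in electronic energy at B3LYP-D3(BJ)/def2-SVP in the gas phase. The first single point on these structures gives a 20.4 kcal/mol barrier above the separated molecules, in electronic energy at B3LYP/def2-SVP//B3LYP-D3(BJ)/def2-SVP in the gas phase. The second gives a 19.0 kcal/mol barrier above the separated molecules, in electronic energy at B3LYP/6-31G(d)//B3LYP-D3(BJ)/def2-SVP in the gas phase. Third comes a 14.3 kcal/mol barrier above the separated molecules, in electronic energy at M06-2X/6-31G(d)//B3LYP-D3(BJ)/def2-SVP in the gas phase. The fourth is a 15.2 kcal/mol barrier above the separated molecules, in electronic energy at M06-2X/6-311+G(d,p)//B3LYP-D3(BJ)/def2-SVP in the gas phase.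

What remains is the energy of the whole step, again in the same order. Forming the bicyclic product `COC(=O)[C@]12C=C(Cl)[C@H](N=N1)N=N2` from the two molecules comes with a -49.1 kcal/mol reaction energy between the separate, relaxed molecules of the two sides, in electronic energy at B3LYP-D3(BJ)/def2-SVP in the gas phase. The first single point has a -41.3 kcal/mol reaction energy between the separate, relaxed molecules of the two sides, in electronic energy at B3LYP/def2-SVP//B3LYP-D3(BJ)/def2-SVP in the gas phase. The second has a -45.3 kcal/mol reaction energy between the separate, relaxed molecules of the two sides, in electronic energy at B3LYP/6-31G(d)//B3LYP-D3(BJ)/def2-SVP in the gas phase. The third has a -52.4 kcal/mol reaction energy between the separate, relaxed molecules of the two sides, in electronic energy at M06-2X/6-31G(d)//B3LYP-D3(BJ)/def2-SVP in the gas phase. The fourth has a -49.3 kcal/mol reaction energy between the separate, relaxed molecules of the two sides, in electronic energy at M06-2X/6-311+G(d,p)//B3LYP-D3(BJ)/def2-SVP in the gas phase.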